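Student: How can one step have several barriers, and which of them is the barrier?

Tutor: Look at the drawn step: `c1(CC)cc([c:6]([O-:9])nc1C)[C@@](C(F)(F)F)(OCc1ccccc1)C#CC1CC1.[CH3:8][Cl:1]>>c1ccc(cc1)CO[C@@](c1cc(CC)c(C)n[c:6]1[O:9][CH3:8])(C(F)(F)F)C#CC1CC1.[Cl-:1]`. O9 carries the negative charge and sits on C6. The ring neighbours of C6 are the ring nitrogen and a ring carbon, and that ring carbon bears a carbon with the trifluoromethyl, cyclopropylethynyl and benzyloxy groups on it. C8 carries three hydrogens and Cl1. One bond forms, O9-C8, and one breaks, C8-Cl1, and in the products chloride stands alone.

What happens here is a displacement of halide from an alkyl halide by an aryloxide.

So three questions are open. How high is the saddle point? What becomes of that number when the kind of energy changes? And what becomes of it when the count begins somewhere else?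

For the numbers, gas-phase electronic energy is meant, measured from the separated molecules, unless noted. Behind geometries and energies stands the neural network potential OrbMol v2. In the calculation this step has a barrier of 5.8 kcal/mol above the separate molecules, in electronic energy. The barrier belongs to one initial conformer.

Now take the next kind of energy available for this step. In the treatment of low modes after Grimme, each vibration's entropy lies between that of a harmonic oscillator and that of a free rotor, and the softer the vibration, the closer to the rotor, while zero-point energy and enthalpy stay harmonic. With that treatment the step has a barrier of 17.8 kcal/mol above the separate molecules, in free energy (298 K and 1 atm, low modes treated after Grimme). The barrier measured from the separated molecules rises by 12.0 kcal/mol as free energy takes the place of electronic energy.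

Where, then, does the count begin? Two reacting molecules offer two zeros: the partners apart, or the partners bound to each other in a minimum on the reactant side. Back in electronic energy, the same saddle point has a barrier of 16.7 kcal/mol above the complex of the two partners, in electronic energy. From the partners' complex the electronic barrier is 10.9 kcal/mol higher than from the separate molecules. In free energy, this saddle point comes with a barrier of 17.8 kcal/mol above the complex of the two partners, in free energy. The potential stands in for ωB97M-V/def2-TZVPD.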